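Bonds to make and break in `N[C:5](=O)[OH:3].C[CH:2]=[CH2:9]>>C[CH:2]([OH:3])[CH2:9][C:5](N)=O`: C9-C5 and C2-O3 form, C5-O3 breaks, and C2-C9 drops to a single bond. The class of this step gathers steps that start from two molecules, drawn from a public data set and recomputed alike, in each of which, as here, a carbon-carbon bond forms, a carbon-oxygen bond forms, a carbon-oxygen bond breaks and a carbon-carbon double bond becomes a single bond. For the class it counts which bonds change and which of them share an atom, nothing else in the molecules; no member has more than 10 non-hydrogen atoms.

One molecule, `N[C:5](=O)[OH:3]`, is carbamic acid. Its C5 is a carbonyl carbon carrying an amino group, the carbonyl oxygen and the hydroxyl oxygen O3. The other molecule, `[CH2:9]=[CH:2]C`, is propene, with C2-C9 as its double bond. C2 is the internal alkene carbon, bearing a methyl group and one hydrogen; C9 is the terminal methylene end, bearing two hydrogens. Neither molecule carries a formal charge. O3 passes from C5 to C2 with its hydrogen still on it, and C9 takes the place on C5 that O3 gives up. At the saddle point the reacting atoms C2, C9, C5 and O3 form a ring of four atoms. The product `C[CH:2]([OH:3])[CH2:9][C:5](N)=O` is an amide: C5 now bears C9, the amino group and the carbonyl oxygen; C9 is a methylene linking C5 to C2; and C2 bears O3 as a hydroxyl group, beside its methyl group and hydrogen.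

Both barriers are electronic energies in the gas phase, counted from the separated molecules, on geometries from B3LYP-D3(BJ)/def2-SVP. The barrier of this step: 58.7 kcal/mol at B3LYP-D3(BJ)/def2-SVP; 61.5 kcal/mol at ωB97M-V/def2-TZVP; the move, +2.8 kcal/mol. The 179 steps of its class computed alike show +5.3 kcal/mol in the median for that change, eight of ten between +2.7 kcal/mol and +9.2 kcal/mol: this step lies inside that span. The barrier at ωB97M-V/def2-TZVP of a next step computed alike is estimated by its barrier at B3LYP-D3(BJ)/def2-SVP with the class's median added, give or take 3.9 kcal/mol: it held in eight of ten or more of these steps. Left as it stands, this step's 58.7 kcal/mol at B3LYP-D3(BJ)/def2-SVP lies 2.8 kcal/mol from its barrier at ωB97M-V/def2-TZVP; once the median is added the distance is 2.5 kcal/mol (the sum: 64.0 kcal/mol): within the allowance. This step is one of the 179 steps counted.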